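A: Take the groups on the reacting atoms in this drawing: `n1c([C@@H]([N:4](C)CCC[CH2:7][Br:9])c2ccc(/C=C/C#N)cc2)ccnc1Nc1ccc(C#N)cc1>>N#C/C=C/c1ccc([C@H]([N+:4]2(C)[CH2:7]CCC2)c2nc(ncc2)Nc2ccc(C#N)cc2)cc1.[Br-:9]`. N4 carries a methyl group, a four-carbon chain and a stereogenic carbon, which in turn bears a pyrimidine ring and a benzene ring with a cyanovinyl group. C7 is the terminal methylene of that chain, and it holds Br9.

B: Which bonds have to change?

A: N4-C7 forms and C7-Br9 breaks. The bonds from N4 to the methyl group and to the stereogenic carbon stand in both drawings. One product is a cation holding a five-membered ring, and the other is bromide. In kind, the step is a cyclisation in which an amine displaces bromide from its own chain.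

B: What lengths do the two bonds have on either side of the step?

A: The reactant has C7-Br9 of length 1.95 Å in the path's first minimum, and the product has N4-C7 measuring 1.53 Å at the path's product end.

B: And how long are they at the saddle point?

A: The optimised structure has 2.01 Å for N4-C7 and 2.52 Å for C7-Br9 in the transition state. For the bonding itself, GFN2-xTB supplied the bond orders, of Wiberg's kind.

B: How much bonding does that structure hold between N4 and C7, and how much between C7 and Br9?

A: The calculation places N4-C7 with a bond order of 0.35 in the transition state, and C7-Br9 with a bond order of 0.53.

B: Now the energies. What do they refer to?

A: For this step, barriers start from the starting minimum, in gas-phase electronic energy, where nothing else is named. OrbMol v2 (a neural network potential) produced the coordinates and energies.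

B: How high is the climb to that saddle point?

A: This step has a barrier of 28.5 kcal/mol. The path was followed from one initial conformer.

B: And where does the step finish, with the cation and bromide as products?

A: In the calculation it comes out with a reaction energy that comes to 6.5 kcal/mol between the minima at either end, where the products stay together as an ion pair. The potential stands in for ωB97M-V in def2-TZVPD. The reaction energy is uphill only because nothing solvates the ions in the gas phase: in a polar solvent such a ring closure runs downhill, to the ammonium salt.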